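Two three-nitrogen units are set against one alkene, `[CH2:5]=[CH:9]CC#N`, whose cyano group sits one carbon away from the double bond. In `C/[N:4]=[N+:3](\C)[N-:2]C(=O)OC` and `C/[N:4]=[N+:3](\C)[N-:2]C(=O)C(F)(F)F` alike, N3 carries a methyl group and the formal positive charge, N4 at one end carries a methyl group, and N2 at the other end carries the formal negative charge and an acyl group. That acyl group is the one variation: methoxycarbonyl in the first unit, trifluoroacetyl in the second. It sits directly on N2, a reacting atom. N2-C5 forms at the methylene end of the alkene, and N4-C9 forms at the carbon bearing the cyanomethyl group. A ring of five atoms closes, and the path taken in each member is the exo one.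

From the structures, the forecaster expected the filled orbital of the three-nitrogen unit to mix mainly with the empty orbital of the alkene. It reasoned that the acyl group would drain negative charge from N2 into its carbonyl. The forecaster thought methoxycarbonyl would do this moderately since its ester oxygen should push density back. Trifluoroacetyl should do so much more strongly because its fluorines would make the carbonyl a stronger acceptor. The forecaster inferred that the trifluoroacetyl unit would be a weaker nucleophile and would need more distortion to reach the transition state. The forecaster concluded that the methoxycarbonyl member would have the lower barrier and guessed the size of the gap.

Unless something else is named, an energy here is an electronic energy at ωB97M-V/def2-TZVP on geometries from B3LYP-D3(BJ)/def2-SVP in the gas phase, and a barrier is counted from the separated molecules. The blind forecast that the methoxycarbonyl member would have the lower barrier holds: the barrier in electronic energy above the separated molecules at ωB97M-V/def2-TZVP//B3LYP-D3(BJ)/def2-SVP in the gas phase for the methoxycarbonyl member, 7.2 kcal/mol, is lower than that for the trifluoroacetyl member, 8.8 kcal/mol. In the calculation, the barrier in electronic energy above the separated molecules at ωB97M-V/def2-TZVP//B3LYP-D3(BJ)/def2-SVP in the gas phase of the methoxycarbonyl member lies 1.6 kcal/mol below that of the trifluoroacetyl member. On the size of that gap, the blind forecast of 2.0 kcal/mol for the gap by which the methoxycarbonyl member would lie below the other, both barriers taken in electronic energy above the separated molecules at ωB97M-V/def2-TZVP//B3LYP-D3(BJ)/def2-SVP in the gas phase, came out 0.4 kcal/mol too large, which counts as a hit.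

For the transition states, the charges are IAO charges and the bond orders are of Wiberg's kind, in the IAO basis, at B3LYP-D3(BJ)/def2-SVP. The group that varies stands on N2. The next bond to ask about is N2-C5. Across the pair, the two members are about the same in the N2-C5 distance, the charge on N4, the charge on C9 and the charge on C5, all at the transition state. The bond at the other terminus is N4-C9, and here N4-C9 at the transition state of the methoxycarbonyl member, 2.17 Å, is longer than that bond at the transition state of the trifluoroacetyl member, 2.13 Å. Within the methoxycarbonyl member, N2-C5 at the transition state of the methoxycarbonyl member, 2.10 Å, is shorter than N4-C9, 2.17 Å, and at the transition state of the methoxycarbonyl member, N2-C5 and N4-C9 are about equally far along. The trifluoroacetyl member has its own pair: N2-C5 at the transition state of the trifluoroacetyl member, 2.09 Å, is shorter than N4-C9, 2.13 Å, and at the transition state of the trifluoroacetyl member, N4-C9 and N2-C5 are about equally far along. On the path as a whole, the transition state is early in both members. At the atom bearing the acyl group, the charge on N2 at the transition state of the trifluoroacetyl member, -0.23 e, is more positive than that at the transition state of the methoxycarbonyl member, -0.26 e.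

The step ends in the two ring products, `COC(=O)N1C[C@H](CC#N)N(C)N1C` and `CN1[C@H](CC#N)CN(C(=O)C(F)(F)F)N1C`. The reaction energy in electronic energy between the separate, relaxed molecules of the two sides at ωB97M-V/def2-TZVP//B3LYP-D3(BJ)/def2-SVP in the gas phase for the trifluoroacetyl member, -47.1 kcal/mol, is lower than that for the methoxycarbonyl member, -44.4 kcal/mol. One further pair of barriers closes the comparison: the barrier in electronic energy above the separated molecules at B3LYP-D3(BJ)/def2-SVP in the gas phase for the trifluoroacetyl member, 1.3 kcal/mol, and that for the methoxycarbonyl member, 0.6 kcal/mol, are about the same.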